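Look at the step on the board before we say anything about it: `CCOC(=O)/[CH:6]=[CH:8]/CSc1nncc2cncn12.o1[cH:2][cH:3][cH:1][cH:5]1>>CCOC(=O)[C@@H:6]1[C@@H:8](CSc2nncc3cncn23)[C@@H:2]2O[C@H:5]1[CH:1]=[CH:3]2`. The forecaster reasoned that furan would be a poor diene because the reaction would sacrifice the stabilisation of its ring. The forecaster was given the drawings, the changing bonds, the method and the questions, but no number.

What about the other partner? The forecaster judged the alkene to be activated by only one ester group. It also reasoned that the sulfur-bearing methylene group at the far end of the alkene would get in the way and would slightly reduce electrophilicity. Was there anything to help? The forecaster thought the large fused ring system could touch the furan through dispersion. It reasoned that this attraction would lower the apparent barrier because the energy would be counted from the isolated molecules. The forecaster assumed there would be no entropy penalty in an electronic energy. From all this the forecaster inferred a figure for the barrier.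

Now you ask about the shape of the transition state. The forecaster reasoned that the ester would polarise the alkene and make C8 the electrophilic end. It expected C8-C2 to be the shorter forming bond and C6-C5 the longer one. The forecaster argued that the substituent on C8 would temper this imbalance. It also expected a fairly late transition state because the reaction should be only mildly exothermic. From this the forecaster inferred a length for each forming bond.

In kind, the step is a Diels-Alder reaction.

The neural network potential OrbMol v2 gave both energies and geometries. The potential was built to copy ωB97M-V/def2-TZVPD. A small network taught on related steps at the potential's target DFT level corrected both geometries and energies. Values are gas-phase electronic energy, measured from the isolated molecules.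

So how high is it? This step has a barrier of 20.6 kcal/mol. The blind guess of 18.0 kcal/mol for the barrier came out 2.6 kcal/mol too low. For the step as a whole, the computation gives an energy of reaction of -12.1 kcal/mol between the isolated, relaxed molecules of the two sides. A single initial conformer lies behind the barrier.

Now you need a word on the bonds and charges: GFN2-xTB yielded the Wiberg bond orders and the charges. Where has the charge gone? The substrate has taken up electron density at the transition state, and the furan has given up electron density at the transition state.

In the substrate C6-C8 is a double bond, and in the product it is a single bond. In the furan C2-C3 and C1-C5 are drawn double, and in the product C3-C1 is the double bond. What does the saddle point show for them? The alkene carbons have a bond order of 1.42 for C6-C8 in the transition structure. Inside the furan ring you find a bond order of 1.27 for C2-C3, a bond order of 1.56 for C3-C1 and a bond order of 1.32 for C1-C5.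

Take C8-C2 now, a bond that forms in this step. The new bond shows C8-C2 measuring 1.56 Å at the product end of the path. Next comes a bond order of 0.44 for C8-C2 at the saddle, with C8-C2 at 2.01 Å in the transition state. The forecast of 2.07 Å for C8-C2 was 0.06 Å too long.

And C6-C5, the other bond that forms? The drawn product gives C6-C5 measuring 1.57 Å at the product end. Beside it stands a bond order of 0.31 for C6-C5 in the transition state, with a C6-C5 length of 2.21 Å at the saddle point. The guess of 2.36 Å for C6-C5 lay 0.15 Å too long. The carbonyl group on the alkene lies away from the diene (exo), and the other approach is not told here.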